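What can be read off the drawn structures before any number is asked for? The reaction is `CC(=O)[C:5]#[N+:9][O-:7].O=C/[CH:3]=[CH:4]/C(F)(F)F>>CC(=O)[C:5]1=[N:9][O:7][C@H:3](C=O)[C@H:4]1C(F)(F)F`, and partner A is `CC(=O)[C:5]#[N+:9][O-:7]`, which bears C5, O7 and N9, and partner B is `O=C/[CH:3]=[CH:4]/C(F)(F)F`, which bears C3 and C4. C5 carries an acetyl group and is tied to N9, which bears the formal positive charge, while O7 at the end bears the negative one. On the other molecule C3 carries the aldehyde group and C4 the trifluoromethyl group. C5-C4 forms and O7-C3 forms, so a five-membered heterocycle closes. The alkene C4-C3 drops to a single bond, and the C5-N9 triple bond drops to a double bond.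

What would one expect from this alone? The forecaster reasoned that the aldehyde group pulls electron density out of the alkene and leaves C4 as its more electrophilic end. It mistook C5 for the nucleophilic terminus of its molecule and O7 for the less nucleophilic one, though in a nitrile oxide the oxygen is the nucleophilic end. On that mistaken premise, the carbon-carbon bond should run ahead of the carbon-oxygen bond at the transition state and should be the shorter of the two. The forecaster thought that the acetyl, aldehyde and trifluoromethyl groups lower the frontier orbitals on both sides, so the pairing was expected to be less favourable than with a matched alkene.

How close have the atoms come at the saddle point? The optimised structure has C5-C4 at 2.14 Å and O7-C3 at 2.34 Å at the transition state. On the carbon-carbon distance, the forecast of 2.15 Å for C5-C4 came out 0.01 Å too long, which counts as a hit. The forecast of 2.45 Å for O7-C3 came out 0.11 Å too long, which counts as a hit.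

Distances alone do not tell how much bonding there is, and a definition has to come in here: by bond order is meant the Wiberg bond order in the IAO basis, by charge the IAO charge, at B3LYP-D3(BJ)/def2-SVP. With that definition the saddle point shows a C5-C4 bond order of 0.34 at the transition state and an O7-C3 bond order of 0.20. Does the sequence along the whole path say something? There along the path C5-C4 changes before O7-C3. As to the saddle point itself, the blind forecast that C5-C4 would be further along than O7-C3 at the transition state has the numbers leaning in its favour: they put C5-C4 ahead, though not by enough on every measure for a firm call.

What does it cost each molecule to take the shape it has there? In the calculation, the 17.0 kcal/mol of electronic energy to distort partner A, the 6.9 kcal/mol of electronic energy to distort partner B and the electronic interaction energy of -19.9 kcal/mol between them add up to the barrier of 4.0 kcal/mol in electronic energy above the separated molecules at B3LYP-D3(BJ)/def2-SVP in the gas phase.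

That figure is not yet the height a chemist asks about, and the convention needs stating: what follows is free energy (harmonic, 1 atm) at M06-2X/def2-TZVP on geometries from B3LYP-D3(BJ)/def2-SVP in the gas phase wherever nothing else is named, with each barrier counted from the complex of the two partners. How high is the climb, then? The computed answer is a barrier in free energy (harmonic, 1 atm) above the complex of the two partners at M06-2X/def2-TZVP//B3LYP-D3(BJ)/def2-SVP in the gas phase that comes to 21.7 kcal/mol. Set against this value, the blind forecast of 18.5 kcal/mol for the barrier in free energy (harmonic, 1 atm) above the complex of the two partners at M06-2X/def2-TZVP//B3LYP-D3(BJ)/def2-SVP in the gas phase came out 3.2 kcal/mol too low. Where does the step end? Beyond the saddle point the isoxazoline ring `CC(=O)C1=NO[C@H](C=O)[C@H]1C(F)(F)F` is reached with a reaction energy of -29.8 kcal/mol in free energy (harmonic, 1 atm) between the minima at the two ends of the path at M06-2X/def2-TZVP//B3LYP-D3(BJ)/def2-SVP in the gas phase.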